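Question: for the step `C[S@:5](=O)c1ccoc1.Clc1ccc([C:1](=[O:3])[O:6][OH:2])cc1>>C[S@:5](=O)(c1ccoc1)=[O:2].Clc1ccc([C:1]([OH:3])=[O:6])cc1`, which bonds change between which named atoms, and what margin does its barrier call for on a further step of its class? S5 carries a methyl group, an oxo oxygen, a lone pair and a furan ring, and it is a stereocentre as drawn. That ring has five members, one of them an oxygen, and S5 is bonded to a ring carbon one atom removed from the ring oxygen. In the other molecule, C1 carries a benzene ring with a chlorine para to C1, a double bond to O3 and a single bond to O6. O6 is bonded to O2, and O2 bears H2. The step drawn here, read from left to right, is an oxidation of a sulfoxide to a sulfone by a peracid. The barrier is computed for the neutral sulfoxide and the neutral peracid in the gas phase, so it gives no rate, and this step alone does not show how a sulfoxide compares with its sulfide. The oxygen that S5 receives is O2, the end oxygen of the peroxy group. Two bonds form and two break. The S5-O2 bond forms, and the O2-O6 bond breaks. The O2-H2 bond breaks, and H2 is taken up by the carbonyl oxygen of the peracid, where the H2-O3 bond forms. In the same step O6-C1 rises to a double bond and C1-O3 drops to a single bond. The sulfone `C[S:5](=O)(=[O:2])c1ccoc1` has O2 as a new oxo oxygen on S5, and `[O:6]=[C:1]([OH:3])c1ccc(Cl)cc1` is the carboxylic acid in which O6 is the carbonyl oxygen and O3 is the hydroxyl oxygen. In this class two molecules meet at the saddle point; level, geometries and harmonic frequencies: B3LYP-D3(BJ)/def2-SVP; ideal gases, 298.15 K, 1 atm each; barriers count from the separated molecules. A Gibbs free energy of activation adds to the electronic barrier the changes in zero-point energy, thermal enthalpy and, times minus the temperature, entropy. This step has an electronic barrier of 3.7 kcal/mol; in free energy it stands at 15.1 kcal/mol: a correction of +11.4 kcal/mol. The entropy term alone comes to +11.3 kcal/mol: at the saddle point two molecules move as one unit, and free motion has turned into vibration. In the 53 steps counted for this class the median correction is +11.0 kcal/mol, four in five from +10.4 kcal/mol to +11.7 kcal/mol; this step's correction lies inside that range. For a further step of the class: its electronic barrier plus 11.0 kcal/mol, margin 0.7 kcal/mol: enough in at least four of five counted steps. Checked on this step itself: 14.7 kcal/mol from the rule, 15.1 kcal/mol from the calculation, a distance of 0.4 kcal/mol, inside the margin.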